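Take nothing on trust, least of all a tidy arrow; start at the reactant end, where every bond still stands as drawn. The step to be checked is `C[Si](C)(C)[C:3]1=[N:7][C@H:2](C)[CH2:8]1>>C[Si](C)(C)[C:3](=[CH2:8])/[N:7]=[CH:2]\C`. The step drawn here, read from left to right, is a four-electron ring opening of a 1-azetine.

Begin by counting atoms in the drawing. The ring on the left has four members: C3, N7, C2 and C8. C3 carries the trimethylsilyl group and is doubly bonded to N7. C2 carries the methyl group and one hydrogen, and it is joined to N7 and to C8. C8 is a methylene that links C2 back to C3. On the right there is no ring at all, and the same atoms appear on both sides, which makes the two structures isomers. Now compare the two drawings bond by bond. C8-C2 breaks. C8-C3 rises to a double bond, and C3 ends up carrying a terminal methylene. N7-C2 rises to a double bond. C3-N7 drops to a single bond. That is all the drawing can vouch for: it names the bonds and gives neither a cost nor a position along the path.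

For those, the calculation has to be questioned, and its terms need stating. What follows is electronic energy at B3LYP-D3(BJ)/def2-SVP in the gas phase wherever nothing else is named, with each barrier counted from the minimum at the reactant end of the path. Bond orders are Wiberg bond orders in the IAO basis and charges are IAO charges.

The one bond that breaks is C8-C2, and that is the bond to keep an eye on. How long is C8-C2 at a point on the way up, and what does that point cost? 24% into the stretch of the path in which the bonds change, the electronic energy at B3LYP-D3(BJ)/def2-SVP in the gas phase stands at 32.4 kcal/mol above the minimum at the reactant end of the path; C8-C2 is 2.00 Å long (bond order 0.78).

Where, then, is the summit? The transition state comes at 39% of the stretch of the path in which the bonds change. And how should that position be judged against the bonds themselves? Judged by how far the bond changes have come, the transition state is central.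

How high is that summit, and does the figure survive a second method? The calculation gives a barrier of 37.3 kcal/mol in electronic energy above the minimum at the reactant end of the path at B3LYP-D3(BJ)/def2-SVP in the gas phase. Beside it stands a barrier of 41.0 kcal/mol in electronic energy above the minimum at the reactant end of the path at ωB97M-V/def2-TZVP//B3LYP-D3(BJ)/def2-SVP in the gas phase.

Where on the path does C8-C2 reach its midpoint? C8-C2 is half changed at 43% of the stretch of the path in which the bonds change. Does the path pause anywhere on the way, at some intermediate between its two ends? The path runs in one stage.

What remains of C8-C2 beyond the summit? 51% into the stretch of the path in which the bonds change, the electronic energy at B3LYP-D3(BJ)/def2-SVP in the gas phase stands at 34.8 kcal/mol above the minimum at the reactant end of the path; C8-C2 is 2.24 Å long (bond order 0.39). The point at 51% of that stretch is not the path's end: its energy stands 43.6 kcal/mol above the minimum at the product end of the path. The calculation finds a reaction energy in electronic energy between the minima at the two ends of the path at B3LYP-D3(BJ)/def2-SVP in the gas phase that comes to -8.8 kcal/mol.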